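`Clc1cccc([C@H:5]2[CH:4]=[CH:9][CH2:7]2)c1>>Clc1cccc(/[CH:5]=[CH:4]/[CH:9]=[CH2:7])c1`

`c1ccc(C[C@H:5]2[CH:4]=[CH:9][CH2:7]2)cc1>>c1ccc(C/[CH:5]=[CH:4]/[CH:9]=[CH2:7])cc1`

Read from left to right, both reactions drawn here are of one class: each is an electrocyclic ring opening of a cyclobutene.

Same in both: the ring and every bond change in it. Each reactant is a four-membered carbon ring with one double bond and one substituent. Going round by labels, C5 carries the substituent and a hydrogen, C4 and C9 are the two alkene carbons, and C7 is the methylene that closes back onto C5. One bond breaks, the single bond C5-C7, and that opens the ring; no new sigma bond forms. C5-C4 rises to a double bond, C9-C7 rises to a double bond, and C4-C9 drops to a single bond.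

The one thing changed is the group on C5, an atom that loses a bond. In the 3-chlorophenyl member, a benzene ring is attached straight to C5, with chlorine meta to that attachment point. In the benzyl member, a methylene links C5 to a phenyl ring with no chlorine on it. Both products are open-chain dienes with a terminal methylene at C7, and the C5-C4 double bond is drawn trans.

No structure is optimised anew for the other kind of energy: geometries and harmonic frequencies are those of B3LYP-D3(BJ)/def2-SVP; the level and the medium stay the same throughout: B3LYP-D3(BJ)/def2-SVP, in the gas phase; at 1.0 kcal/mol or less a gap counts as too close to call; either member's barrier starts from the reactant at its lowest located minimum; 298.15 K and 1 atm, ideal gas, are the conditions of the free energies.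

In electronic energy the barrier is 27.6 kcal/mol for the 3-chlorophenyl member and 33.4 kcal/mol for the benzyl member: the two lie 5.8 kcal/mol apart, and the 3-chlorophenyl member has the lower barrier.

The barriers in free energy are 26.2 kcal/mol for the 3-chlorophenyl member and 31.1 kcal/mol for the benzyl member: the 3-chlorophenyl member has the lower barrier, by 4.9 kcal/mol.

The change from electronic energy to free energy moves the 3-chlorophenyl member's barrier by -1.4 kcal/mol and the benzyl member's by -2.3 kcal/mol; the gap between the two, counted as the benzyl member's barrier less the 3-chlorophenyl member's, changes from +5.8 kcal/mol to +4.9 kcal/mol, by 0.9 kcal/mol.

Among 177 counted pairs that 120 reactions of the class form, the median size of a barrier's move is 1.7 kcal/mol, that of a gap's move 0.4 kcal/mol; 0.7 kcal/mol or less is the move of eight gaps in ten; of the 110 pairs whose gap is called in electronic energy, the order in free energy is the same in 100, the reverse in none and too close to call in 10; this pair is one of those counted.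

For a further pair of this class, the estimate of the gap in free energy is the gap in electronic energy, to within 0.7 kcal/mol in eight cases of ten; a barrier by itself moves by 1.7 kcal/mol in the median, at least twice as far as a gap (0.4 kcal/mol); these numbers are on the change of the kind of energy alone, not on how true the harmonic treatment is.

This pair's gap moves by 0.9 kcal/mol, beyond the allowance of 0.7 kcal/mol; the pair's order holds: the 3-chlorophenyl member has the lower barrier in electronic energy and in free energy.

How often such an estimate holds was counted on some computed cases of the class; for further cases it may hold less often.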